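`Br/[CH:8]=[CH:2]/[CH:9]=[CH2:1].C[N:6]=[O:7]`

Student: How high is the barrier of this cycloaddition, and what does each level of theory say about it?

Tutor: Begin with the bonds. C1-N6 forms and C8-O7 forms; these two new bonds join the diene `[CH2:1]=[CH:9]/[CH:2]=[CH:8]/Br` to the nitroso compound `C[N:6]=[O:7]`. In the drawn structures C1-C9 drops to a single bond, C2-C8 drops to a single bond, and N6-O7 drops to a single bond, while C9-C2 rises to a double bond. With labels the whole step is `Br/[CH:8]=[CH:2]/[CH:9]=[CH2:1].C[N:6]=[O:7]>>C[N:6]1[CH2:1][CH:9]=[CH:2][C@@H:8](Br)[O:7]1`. C8 bears the bromine and ends up bonded to O7; the methylene end C1 ends up bonded to N6, which carries the methyl group. At the saddle point the reacting atoms form a ring of six atoms, and the approach is endo.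

All structures, the saddle point and the minima on both sides, were optimised at B3LYP-D3(BJ)/def2-SVP in the gas phase; every other level is a single point on those structures. What is open, then? How high is the barrier at the geometry's own level? What do the other levels give for it? And what does the dispersion term contribute?

A convention comes before any energy: barriers are counted from the separated molecules; unless something else is named they are given in electronic energy, in the gas phase, at B3LYP-D3(BJ)/def2-SVP.

At the geometry's own level the step has a barrier of 3.7 kcal/mol in electronic energy above the separated molecules at B3LYP-D3(BJ)/def2-SVP in the gas phase. On the dispersion term, at B3LYP-D3(BJ)/def2-SVP, in electronic energy, the D3(BJ) dispersion term lowers the barrier, counted from the separated molecules, by 6.3 kcal/mol.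

Now the levels one by one. Leaving that term out, the calculation finds a barrier of 9.9 kcal/mol in electronic energy above the separated molecules at B3LYP/def2-SVP//B3LYP-D3(BJ)/def2-SVP in the gas phase. The next level yields a barrier of 8.7 kcal/mol in electronic energy above the separated molecules at M06-2X/6-31G(d)//B3LYP-D3(BJ)/def2-SVP in the gas phase. Then come the two levels with the triple-zeta basis set: one has a barrier of 12.5 kcal/mol in electronic energy above the separated molecules at ωB97X-D/def2-TZVP//B3LYP-D3(BJ)/def2-SVP in the gas phase, and the other has a barrier of 13.2 kcal/mol in electronic energy above the separated molecules at ωB97M-V/def2-TZVP//B3LYP-D3(BJ)/def2-SVP in the gas phase.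

The reaction energy at the geometry's own level is a separate matter: the computed value is a reaction energy of -41.0 kcal/mol in electronic energy between the separate, relaxed molecules of the two sides at B3LYP-D3(BJ)/def2-SVP in the gas phase.

Finally the shifts, in the same order of levels. Set against B3LYP-D3(BJ)/def2-SVP, M06-2X/6-31G(d)//B3LYP-D3(BJ)/def2-SVP raises the barrier, counted from the separated molecules, by 5.1 kcal/mol, both in electronic energy in the gas phase. Set against B3LYP-D3(BJ)/def2-SVP, ωB97X-D/def2-TZVP//B3LYP-D3(BJ)/def2-SVP raises the barrier, counted from the separated molecules, by 8.8 kcal/mol, both in electronic energy in the gas phase. Set against B3LYP-D3(BJ)/def2-SVP, ωB97M-V/def2-TZVP//B3LYP-D3(BJ)/def2-SVP raises the barrier, counted from the separated molecules, by 9.5 kcal/mol, both in electronic energy in the gas phase.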